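As someone who makes molecules, I start with the drawing, `[CH2:4]=[O+:3][O-:6].O=[N+]([O-])/[CH:2]=[CH:7]/C1CC1>>O=[N+]([O-])[C@@H:2]1[O:6][O:3][CH2:4][C@H:7]1C1CC1`: a nitro group sits on C2 and a cyclopropyl group on C7, the two carbons of the alkene. The step drawn here, read from left to right, is a 1,3-dipolar cycloaddition of a carbonyl oxide to an alkene. The carbonyl oxide `[CH2:4]=[O+:3][O-:6]` is an open chain of three atoms: C4 is a methylene end, double-bonded to O3, and O3 carries a formal positive charge and is singly bonded to O6, which carries a formal negative charge. In the alkene `O=[N+]([O-])/[CH:2]=[CH:7]/C1CC1`, C2 and C7 each carry one hydrogen, and the nitro group and the cyclopropyl group are drawn trans across the double bond. On the product side stands one molecule, `O=[N+]([O-])[C@@H:2]1[O:6][O:3][CH2:4][C@H:7]1C1CC1`, a five-membered ring of three carbons and two neighbouring oxygens. Two bonds are new: C4-C7 forms between the methylene end and the carbon bearing the cyclopropyl group, and O6-C2 forms between the negatively charged oxygen and the carbon bearing the nitro group. C4-O3 drops to a single bond, and C7-C2 drops to a single bond. The formal charges on O3 and O6 are gone. In the product, C2 and C7 are both drawn as stereocentres.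

A reaction energy is the difference between the separate, relaxed molecules of the two sides; one set of geometries, optimised at B3LYP-D3(BJ)/def2-SVP, serves both levels; the comparison is of electronic energies in the gas phase. For this step the calculation gives a reaction energy of -60.1 kcal/mol at B3LYP/def2-SVP and of -65.7 kcal/mol at B3LYP-D3(BJ)/def2-SVP, a shift of -5.6 kcal/mol. Within the class, over 241 counted steps, the shift has its median at -5.2 kcal/mol; -6.5 kcal/mol to -4.5 kcal/mol holds eight of ten; this step is among those counted and lies inside that span. For a further step in this class, the reaction energy at B3LYP-D3(BJ)/def2-SVP is estimated as the one at B3LYP/def2-SVP less 5.2 kcal/mol, usually to within 1.3 kcal/mol (how far the span above reaches from its median); what the margin covers is the shift's spread among the counted steps, not the error of either level. Applied to this step, the rule turns -60.1 kcal/mol into -65.3 kcal/mol (less 5.2 kcal/mol); the calculation at B3LYP-D3(BJ)/def2-SVP has -65.7 kcal/mol; 0.4 kcal/mol apart, inside the margin.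

How often such an estimate holds was counted on some computed cases of the class; for further cases it may hold less often.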